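Standing at the board, we look at what sits on the reacting atoms in `C[C:6](CCCC/[CH:7]=[CH:9]/[CH:8]=[CH2:5])=[CH2:4]>>C[C@@:6]12CCCC[C@@H:7]1[CH:9]=[CH:8][CH2:5][CH2:4]2`. C6 carries a methyl group and a tether of four methylene units, and C4, doubly bonded to it, is a methylene end. C7 carries the other end of that tether and one hydrogen. It is doubly bonded to C9, C9 is joined to C8, and C8 is doubly bonded to the methylene end C5. The step drawn here, read from left to right, is an intramolecular Diels-Alder reaction.

Two bonds form: C5-C4 and C7-C6. C8-C9 rises to a double bond. C5-C8, C9-C7 and C4-C6 each drop to a single bond. The product has two six-membered rings that share one bond, with the methyl group on a fusion carbon. At the saddle point the ring fusion is cis.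

How high is that saddle point? And once we name a number, which kind of energy, which level and which medium stand behind it?

Unless something else is named, an energy here is an electronic energy at ωB97M-V/def2-TZVP on geometries from B3LYP-D3(BJ)/def2-SVP in the gas phase and a barrier is counted from the reactant at its lowest located minimum. For our step the calculation finds a barrier of 33.8 kcal/mol in electronic energy above the reactant at its lowest located minimum at ωB97M-V/def2-TZVP//B3LYP-D3(BJ)/def2-SVP in the gas phase.

Now we go from one kind of energy to the next. With zero-point energy included, we arrive at a barrier of 34.8 kcal/mol in electronic energy with zero-point energy above the reactant at its lowest located minimum at ωB97M-V/def2-TZVP//B3LYP-D3(BJ)/def2-SVP in the gas phase. Enthalpy brings us to a barrier of 33.3 kcal/mol in enthalpy above the reactant at its lowest located minimum at ωB97M-V/def2-TZVP//B3LYP-D3(BJ)/def2-SVP in the gas phase. Harmonic free energy gives a barrier of 39.1 kcal/mol in free energy (harmonic, 1 atm) above the reactant at its lowest located minimum at ωB97M-V/def2-TZVP//B3LYP-D3(BJ)/def2-SVP in the gas phase.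

The treatment of low modes after Grimme gives each vibration an entropy between that of a harmonic oscillator and that of a free rotor, the closer to the rotor the softer the vibration, while zero-point energy and enthalpy stay harmonic. With that treatment we reach a barrier of 37.5 kcal/mol in free energy (low modes after Grimme, 1 atm) above the reactant at its lowest located minimum at ωB97M-V/def2-TZVP//B3LYP-D3(BJ)/def2-SVP in the gas phase.

The standard state comes next. The harmonic treatment then gives a barrier of 39.1 kcal/mol in free energy (harmonic, 1 M) above the reactant at its lowest located minimum at ωB97M-V/def2-TZVP//B3LYP-D3(BJ)/def2-SVP in the gas phase. The treatment of low modes gives a barrier of 37.5 kcal/mol in free energy (low modes after Grimme, 1 M) above the reactant at its lowest located minimum at ωB97M-V/def2-TZVP//B3LYP-D3(BJ)/def2-SVP in the gas phase.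

What happens if we keep the geometries and change the level? On the geometries optimised at B3LYP-D3(BJ)/def2-SVP, the saddle point's and those of the minima on both sides, the barrier in electronic energy above the reactant at its lowest located minimum in the gas phase comes to 28.3 kcal/mol at B3LYP-D3(BJ)/def2-SVP, 28.6 kcal/mol at B3LYP-D3(BJ)/6-31G(d), 30.1 kcal/mol at M06-2X/6-31G(d) and 33.8 kcal/mol at ωB97M-V/def2-TZVP.

We compare two of these with the level of the geometry itself. For one, set against B3LYP-D3(BJ)/def2-SVP, B3LYP-D3(BJ)/6-31G(d)//B3LYP-D3(BJ)/def2-SVP moves the barrier, counted from the reactant at its lowest located minimum, by 0.3 kcal/mol: the two values count as about the same; both barriers are in electronic energy in the gas phase. For the other, set against B3LYP-D3(BJ)/def2-SVP, M06-2X/6-31G(d)//B3LYP-D3(BJ)/def2-SVP raises the barrier, counted from the reactant at its lowest located minimum, by 1.8 kcal/mol; both barriers are in electronic energy in the gas phase.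

We now surround the molecule with a continuum. For the first solvent, the barrier, counted from the reactant at its lowest located minimum, rises by 1.1 kcal/mol on the way from the gas phase into a conductor-like polarizable continuum model of acetonitrile, at B3LYP-D3(BJ)/def2-SVP, in electronic energy, while the barrier, counted from the reactant at its lowest located minimum, moves by 0.7 kcal/mol on the way from the gas phase into the SMD (solvation model based on density) continuum model of acetonitrile, at B3LYP-D3(BJ)/def2-SVP, in electronic energy: the two values count as about the same. For the second solvent, the barrier, counted from the reactant at its lowest located minimum, moves by 0.6 kcal/mol on the way from the gas phase into a conductor-like polarizable continuum model of toluene, at B3LYP-D3(BJ)/def2-SVP, in electronic energy: the two values count as about the same, while the barrier, counted from the reactant at its lowest located minimum, moves by 0.4 kcal/mol on the way from the gas phase into the SMD (solvation model based on density) continuum model of toluene, at B3LYP-D3(BJ)/def2-SVP, in electronic energy: the two values count as about the same.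

Where does the step lead?

The step has a reaction energy that comes to -38.2 kcal/mol in electronic energy between the minima at the two ends of the path at ωB97M-V/def2-TZVP//B3LYP-D3(BJ)/def2-SVP in the gas phase. The path has a reaction energy that comes to -35.4 kcal/mol in electronic energy between the minima at the two ends of the path at B3LYP-D3(BJ)/def2-SVP in the gas phase.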